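Student: What kind of step is `C/[CH:7]=[N+:8](/C)[O-:4].FC(F)(F)[C:6]1=[CH:1]CCC1>>C[C@H:7]1[N:8](C)[O:4][C@:6]2(C(F)(F)F)CCC[C@H:1]12`?

The step drawn here, read from left to right, is a 1,3-dipolar cycloaddition of a nitrone to an alkene. The ring that holds the reacting double bond sits under the dipole's middle atom, and the group on that ring's reacting carbon points away from that atom.

Stay for a moment at the reactant end, and read the two molecules slowly, atom by atom. On the left stands `C/[CH:7]=[N+:8](/C)[O-:4]`. C7 carries a methyl group and a hydrogen and is double-bonded to N8. N8 carries a second methyl group and the formal positive charge, and it is joined to O4, which holds the formal negative charge. Beside it stands `FC(F)(F)[C:6]1=[CH:1]CCC1`, a ring of five carbon atoms. Its double bond joins C6, which carries the trifluoromethyl group, to C1, which carries a hydrogen. The other three ring carbons are methylene groups, and the drawing changes nothing on them.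

Now compare the right-hand side of the drawing. Two new bonds form: C7-C1 and O4-C6. C7-N8 drops to a single bond, and C1-C6 drops to a single bond. The atoms C7, N8, O4, C6 and C1 now make up a new ring, and this ring shares C6 and C1 with the carbon ring. Neither N8 nor O4 carries a formal charge on the right. C7, C6 and C1 are all stereocentres there.

Before we walk along the path, one convention for all that comes: unless something else is named, barriers are counted from the complex of the two partners and given in electronic energy, in the gas phase, at B3LYP-D3(BJ)/def2-SVP. One more for the bonds: the bond orders are of Wiberg's kind, in the IAO basis.

Keep your eye on the two pairs of atoms that end up bonded. What do C7-C1 and O4-C6 measure on the climb? Once 25% of the stretch of the path in which the bonds change lies behind, the electronic energy at B3LYP-D3(BJ)/def2-SVP in the gas phase has come to 13.1 kcal/mol above the complex of the two partners; C7-C1 measures 2.47 Å (bond order 0.14), O4-C6 measures 2.35 Å (0.13).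

How high is the top of the climb? The calculation gives an 18.2 kcal/mol barrier at B3LYP-D3(BJ)/def2-SVP in the gas phase, in electronic energy, above the complex of the two partners, and beside it a 22.2 kcal/mol barrier at ωB97M-V/def2-TZVP//B3LYP-D3(BJ)/def2-SVP in the gas phase, in electronic energy, above the complex of the two partners.

Where does the transition state lie? The transition state lies at 48% of the stretch of the path in which the bonds change, and judged by how far the bond changes have come, the transition state is early. The path runs in one stage.

Go on to the far side of the top, with the same two pairs of atoms in view. What do C7-C1 and O4-C6 measure there? Once 76% of the stretch of the path in which the bonds change lies behind, the electronic energy at B3LYP-D3(BJ)/def2-SVP in the gas phase has come to 5.6 kcal/mol above the complex of the two partners; C7-C1 measures 1.74 Å (bond order 0.83), O4-C6 measures 1.86 Å (0.66).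

The point at 76% of that stretch is not the path's end: its energy stands 31.0 kcal/mol above the minimum at the product end of the path. The step as a whole comes to a -25.4 kcal/mol reaction energy at B3LYP-D3(BJ)/def2-SVP in the gas phase, in electronic energy, between the minima at the two ends of the path.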